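Two groups stand at or next to the reacting atoms of `O=[C:6]1[C@@H:8]2[C@@H](c3ccccc3Cl)C[C@@H:7]([CH:2]=[CH:4]2)[O:9]1>>O=[C:6]=[O:9].Clc1ccccc1[C@H]1C[CH:7]=[CH:2][CH:4]=[CH:8]1`: a lactone bridge spans the bridgehead carbons C7 and C8, and an ortho-chlorophenyl group is bonded to the ring carbon beside C8.

As drawn, from left to right, this step is a retro-Diels-Alder loss of carbon dioxide from the bicyclic adduct of a 2-pyrone and an alkene.

What is the molecule on the left? It is a bicycle, `O=[C:6]1[O:9][C@@H:7]2[CH:2]=[CH:4][C@H:8]1[C@@H](c1ccccc1Cl)C2`, whose bridgeheads C7 and C8 are joined by three bridges of two atoms each. One bridge is the alkene, with C2 bonded to C7 and C4 bonded to C8. The second is the lactone, with the ring oxygen O9 on C7 and the carbonyl carbon C6 on C8. The third is saturated: a methylene group on C7 and, on C8, the carbon that bears the aryl group and one hydrogen. Each bridgehead bears one hydrogen as well.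

Which bonds are lost? C8-C6 breaks, and C7-O9 breaks. These two bonds are the whole attachment of the lactone bridge to the rest of the bicycle.

What becomes of that bridge? It is the carbon dioxide on the right, `O=[C:6]=[O:9]`. O9-C6 rises to a double bond, and C6 now bears two double bonds to oxygen.

What is new in the other product? `Clc1ccccc1[C@@H]1[CH:8]=[CH:4][CH:2]=[CH:7]C1` is a six-membered carbocycle with two ring double bonds. C8-C4 rises to a double bond, C2-C7 rises to a double bond, and C4-C2 drops to a single bond.

In this class one molecule passes through the saddle point; its barriers here are measured from the reactant at its lowest located minimum, at B3LYP-D3(BJ)/def2-SVP, on that level's own geometries and harmonic frequencies, the gas ideal at 1 atm, 298.15 K. To the electronic barrier are added the changes in zero-point energy and thermal enthalpy and the entropy term, which is minus the temperature times the change in entropy. A correction of -3.3 kcal/mol leads from this step's barrier of 31.9 kcal/mol in electronic energy to 28.6 kcal/mol in free energy. -1.0 kcal/mol is the entropy term by itself: translation and nearly all rotation of the single molecule carry through to the saddle point unchanged. 244 of this class's steps give a median correction of -3.0 kcal/mol; their middle four fifths span -3.5 kcal/mol to -2.6 kcal/mol; the step told here lies inside that range. Taking 3.0 kcal/mol off the electronic barrier of each of these steps gave the one in free energy to within 0.5 kcal/mol in at least four cases in five: the margin to keep. For this step the median correction gives 28.9 kcal/mol, the computed barrier 28.6 kcal/mol: a gap of 0.3 kcal/mol, inside the margin.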